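`COC(=O)C[N-:2]/[N+:4](C)=[N:7]/C.C[C:1]#[CH:3]`

Same in both reactions: the three-nitrogen chain `C/[N:7]=[N+:4](\C)[N-:2]CC(=O)OC`, and the terminal carbon C3 of the triple bond, which carries a hydrogen. In that chain N2 holds the negative formal charge and the methylene with the ester group, N4 holds the positive formal charge and a methyl group, and N7 holds another methyl group and a double bond to N4.

The methyl member as drawn: `COC(=O)C[N-:2]/[N+:4](C)=[N:7]/C.C[C:1]#[CH:3]>>COC(=O)C[N:2]1[N:4](C)[N:7](C)[C:1](C)=[CH:3]1`. Reading it across, N7-C1 forms and N2-C3 forms, and N2, N4, N7, C1 and C3 end up as a ring of five atoms. N7-N4 drops to a single bond. C1-C3 is drawn triple on the left and double in the product.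

The one change is the group on C1: methyl in `[CH:3]#[C:1]C`, trifluoromethyl in `[CH:3]#[C:1]C(F)(F)F`. C1 is one end of the new bond N7-C1. The varied group sits directly on that reacting atom.

Open questions for these notes. What does changing that group do to the barrier? How long are the two new bonds at each transition state? Where does each step end?

Convention for everything below: the setting, unless another is named: electronic energy, ωB97M-V/def2-TZVP//B3LYP-D3(BJ)/def2-SVP, the gas phase, with a barrier measured from the separated molecules. Across this pair, going from the trifluoromethyl member to the methyl member raises the barrier in electronic energy above the separated molecules at ωB97M-V/def2-TZVP//B3LYP-D3(BJ)/def2-SVP in the gas phase by 8.6 kcal/mol, from 12.0 kcal/mol to 20.6 kcal/mol.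

Now the transition states, one member at a time. The group stands on C1. The bond to ask about next is N7-C1, and beside it N2-C3, at the other end of the triple bond. How long is each? In the methyl member, N7-C1 at the transition state of the methyl member, 2.17 Å, is longer than N2-C3, 2.11 Å. For the trifluoromethyl member, N2-C3 at the transition state of the trifluoromethyl member, 2.09 Å, is shorter than N7-C1, 2.18 Å.

Position along the path next: the transition state is early in both members. A note on terms before going on: by bond order is meant the Wiberg bond order in the IAO basis, at B3LYP-D3(BJ)/def2-SVP. Setting the two transition states side by side, the two members are about the same in the N7-C1 distance, the N2-C3 distance, the mean share of their change in bond order that the two forming bonds have made and the synchronicity, all at the transition state.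

Both steps end in the five-membered ring, here with the trifluoromethyl group on C1: `COC(=O)CN1C=C(C(F)(F)F)N(C)N1C`. What is the energy of that ring closure in each member? For the two products, the reaction energy in electronic energy between the separate, relaxed molecules of the two sides at ωB97M-V/def2-TZVP//B3LYP-D3(BJ)/def2-SVP in the gas phase for the methyl member, -51.1 kcal/mol, is higher than that for the trifluoromethyl member, -59.0 kcal/mol.

For the last line of these notes, the two barriers again: the barrier in electronic energy above the separated molecules at B3LYP-D3(BJ)/def2-SVP in the gas phase for the methyl member, 15.8 kcal/mol, is higher than that for the trifluoromethyl member, 6.9 kcal/mol.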